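`CN(C)C(=O)C(C)(C)[C@:6]1([Cl:1])[N:8]=[N:3]1`

Notes to self, this step. C6 carries Cl1 and is bonded to a carbon that bears two methyl groups and the carbonyl carbon of a dimethylamide group; its other two bonds are to N8 and N3. The step as drawn: `CN(C)C(=O)C(C)(C)[C@:6]1([Cl:1])[N:8]=[N:3]1>>CN(C)C(=O)C(C)(C)[C:6][Cl:1].[N:8]#[N:3]`. The step drawn here, read from left to right, is a loss of dinitrogen from a diazirine to a carbene.

The left side is one molecule with a three-membered ring, made of one carbon and two nitrogens. The ring nitrogens have no substituents, and the double bond in the ring joins them to each other. The right side is two molecules. One is the carbene, an open chain that ends in C6 and Cl1, and the other is dinitrogen, made of N8 and N3 alone. C6-N8 and C6-N3 break, and the ring is gone. N8-N3 is a double bond on the left and a triple bond on the right. No pair of atoms that was apart on the left is newly joined on the right. C6 in the carbene has two neighbours, Cl1 and the carbon with the two methyl groups. That neighbouring carbon has no hydrogen on it, and the carbonyl carbon stands two bonds from C6.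

Each reaction energy is taken between the separate, relaxed molecules of the two sides; the energies are electronic, in the gas phase; both levels are run on one set of geometries, from B3LYP-D3(BJ)/def2-SVP. From M06-2X/def2-TZVP to ωB97M-V/def2-TZVP this step's reaction energy goes from 8.9 kcal/mol to 6.2 kcal/mol, a shift of -2.7 kcal/mol. Among the 107 steps counted for this class, the median shift is -2.6 kcal/mol and eight of ten fall between -2.9 kcal/mol and -1.8 kcal/mol; this step is among those counted and lies inside that span. As to a further step of the class, its reaction energy at M06-2X/def2-TZVP less 2.6 kcal/mol stands for the one at ωB97M-V/def2-TZVP, give or take 0.8 kcal/mol, that span's farthest reach from its median; such a margin covers the move from one level to the other and says nothing of the error left at the second. This step by the rule: 8.9 kcal/mol less 2.6 kcal/mol comes to 6.3 kcal/mol; the value computed at ωB97M-V/def2-TZVP is 6.2 kcal/mol; the difference, 0.1 kcal/mol, is inside the margin.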